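How high is the barrier of this step, and which of its numbers should I quote?

Start from the drawing, `O=c1o[cH:1][cH:3][cH:4][c:6]1Cl.c1coc([C:8]#[CH:9])n1>>O=C1O[C@H:1]2[CH:3]=[CH:4][C@:6]1(Cl)[CH:9]=[C:8]2c1ncco1`. On the ring, C6 carries the chlorine and stands next to the lactone carbonyl, while C1 carries a hydrogen and the ring oxygen. On the alkyne, C8 carries the oxazole ring and C9 carries a hydrogen. Two bonds form, C6-C9 and C1-C8. Inside the ring, C4-C3 rises to a double bond, C3-C1 drops to a single bond, and C6-C4 drops to a single bond, while in the alkyne C8-C9 drops from a triple to a double bond.

As drawn, from left to right, this step is a Diels-Alder reaction of a 2-pyrone with an alkyne.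

The forecaster reasoned that the chlorine and the carbonyl would pull electron density out of the diene, and it judged the oxazole ring a mild acceptor. It thought that neither partner was strongly donor-like. The forecaster concluded that the frontier orbital gap would be moderate and that the barrier should sit in the range of unactivated alkynes meeting cyclic dienes. The forecaster reasoned that trading two pi bonds for two sigma bonds should be strongly exothermic, but the lost lactone delocalisation and the bicyclic bridge should take back a share.

Now for numbers. What follows is electronic energy at ωB97M-V/def2-TZVP on geometries from B3LYP-D3(BJ)/def2-SVP in the gas phase wherever nothing else is named, with each barrier counted from the separated molecules. The calculation finds a barrier of 17.7 kcal/mol in electronic energy above the separated molecules at ωB97M-V/def2-TZVP//B3LYP-D3(BJ)/def2-SVP in the gas phase. The blind forecast of 27.0 kcal/mol for the barrier in electronic energy above the separated molecules at ωB97M-V/def2-TZVP//B3LYP-D3(BJ)/def2-SVP in the gas phase came out 9.3 kcal/mol too high.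

That is one number for one saddle point, and the same saddle point can be quoted in other kinds of energy. Next on the ladder stands a barrier of 18.5 kcal/mol in electronic energy with zero-point energy above the separated molecules at ωB97M-V/def2-TZVP//B3LYP-D3(BJ)/def2-SVP in the gas phase. Then comes a barrier of 18.0 kcal/mol in enthalpy above the separated molecules at ωB97M-V/def2-TZVP//B3LYP-D3(BJ)/def2-SVP in the gas phase. The step to free energy opens with a barrier of 31.6 kcal/mol in free energy (harmonic, 1 atm) above the separated molecules at ωB97M-V/def2-TZVP//B3LYP-D3(BJ)/def2-SVP in the gas phase. Grimme's treatment of the low modes gives a barrier of 32.4 kcal/mol in free energy (low modes after Grimme, 1 atm) above the separated molecules at ωB97M-V/def2-TZVP//B3LYP-D3(BJ)/def2-SVP in the gas phase.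

The standard state of a free energy says at what pressure or concentration each molecule is counted, a fixed gas pressure in one convention and a fixed concentration of dissolved molecules in the other. The concentration convention brings a barrier of 29.7 kcal/mol in free energy (harmonic, 1 M) above the separated molecules at ωB97M-V/def2-TZVP//B3LYP-D3(BJ)/def2-SVP in the gas phase and a barrier of 30.5 kcal/mol in free energy (low modes after Grimme, 1 M) above the separated molecules at ωB97M-V/def2-TZVP//B3LYP-D3(BJ)/def2-SVP in the gas phase.

So far every count began at the separated molecules. A second starting point is the minimum at the reactant end of the path, with a barrier of 23.5 kcal/mol in electronic energy above the complex of the two partners at ωB97M-V/def2-TZVP//B3LYP-D3(BJ)/def2-SVP in the gas phase. The same zero carries a barrier of 25.5 kcal/mol in free energy (low modes after Grimme, 1 atm) above the complex of the two partners at ωB97M-V/def2-TZVP//B3LYP-D3(BJ)/def2-SVP in the gas phase. Counted from the complex of the two partners the barrier in electronic energy at B3LYP-D3(BJ)/def2-SVP in the gas phase is 8.0 kcal/mol higher than counted from the separated molecules. Keep basis-set superposition in mind: with a double-zeta basis, partners that sit close use each other's basis functions, so the complex and the saddle point both come out a few kcal/mol too low relative to the separated molecules.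

Now to where the step leads. The two sides differ by a reaction energy in electronic energy between the separate, relaxed molecules of the two sides at ωB97M-V/def2-TZVP//B3LYP-D3(BJ)/def2-SVP in the gas phase that comes to -44.5 kcal/mol. The blind forecast of -22.0 kcal/mol for the reaction energy in electronic energy between the separate, relaxed molecules of the two sides at ωB97M-V/def2-TZVP//B3LYP-D3(BJ)/def2-SVP in the gas phase came out 22.5 kcal/mol too high. The path has a reaction energy in electronic energy between the minima at the two ends of the path at ωB97M-V/def2-TZVP//B3LYP-D3(BJ)/def2-SVP in the gas phase that comes to -38.7 kcal/mol. Next comes a reaction energy in electronic energy between the minima at the two ends of the path at B3LYP-D3(BJ)/def2-SVP in the gas phase that comes to -33.9 kcal/mol.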